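Exam question: For the step `C/[C:2](=[CH:1]/[C:4](C(F)(F)F)=[O:5])[O:7][C:8](=O)c1cccc(Cl)c1>>C[C:2](/[CH:1]=[C:4](/C(F)(F)F)[O:5][C:8](=O)c1cccc(Cl)c1)=[O:7]`, name the bonds that change, follow the path from one end to the other, and state where the transition state lies and how high the barrier is.

At the reactant end of the path stands `C/[C:2](=[CH:1]/[C:4](=[O:5])C(F)(F)F)[O:7][C:8](=O)c1cccc(Cl)c1`, with C8 bonded to O7. C8 is the carbonyl carbon of the ester group, and it carries the chlorophenyl ring. O7 is bonded to C2, which also bears the methyl group. C2 is doubly bonded to C1, the one carbon of the chain that bears a hydrogen. C1 is joined to C4, and C4 bears the trifluoromethyl group and the carbonyl oxygen O5. Reading along the chain gives O7, C2, C1, C4 and O5, with the acyl carbon C8 attached to O7 at one end and O5 bonded to C4 alone at the other.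

As drawn, from left to right, this step is a 1,5-shift of an acyl group between the two oxygens of an enol ester of a 1,3-dicarbonyl compound.

The product `C[C:2](=[O:7])/[CH:1]=[C:4](\[O:5][C:8](=O)c1cccc(Cl)c1)C(F)(F)F` holds the same atoms in a new arrangement: C8 is bonded to O5, and O7 is a carbonyl oxygen on C2. One bond forms, O5-C8, and one bond breaks, O7-C8. The four bonds of the chain change their order as drawn: C4-C1 rises to a double bond, C2-O7 rises to a double bond, O5-C4 drops to a single bond, and C1-C2 drops to a single bond. The methyl group on C2, the trifluoromethyl group on C4 and the chlorophenyl ring on C8 stay where they are.

The bonds to watch are O7-C8 and O5-C8, the two that carry C8 from one oxygen to the other. The charges are IAO charges and the bond orders are of Wiberg's kind, in the IAO basis. What follows is electronic energy at B3LYP-D3(BJ)/def2-SVP in the gas phase wherever nothing else is named, with each barrier counted from the minimum at the reactant end of the path.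

Look at C8 and its two oxygens: 25% into the stretch of the path in which the bonds change, the electronic energy at B3LYP-D3(BJ)/def2-SVP in the gas phase stands at 8.2 kcal/mol above the minimum at the reactant end of the path; O5-C8 is 2.15 Å long (bond order 0.12), O7-C8 is 1.45 Å long (0.84).

How high is the top of the path? The climb comes out as a barrier in electronic energy above the minimum at the reactant end of the path at B3LYP-D3(BJ)/def2-SVP in the gas phase that comes to 15.8 kcal/mol. Beside it stands a barrier in electronic energy above the minimum at the reactant end of the path at ωB97M-V/def2-TZVP//B3LYP-D3(BJ)/def2-SVP in the gas phase that comes to 17.8 kcal/mol.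

Where does the transition state lie? The transition state lies at 51% of the stretch of the path in which the bonds change. Judged by how far the bond changes have come, the transition state is central.

Do O7-C8 and O5-C8 change together or one after the other? O7-C8 is half changed at 49% of the stretch of the path in which the bonds change, and O5-C8 is half changed at 54% of that stretch.

How many stages does the path have? The path runs in one stage.

Look then again at C8 and the bonds O5-C8 and O7-C8: 99% into the stretch of the path in which the bonds change, the electronic energy at B3LYP-D3(BJ)/def2-SVP in the gas phase stands at 3.9 kcal/mol above the minimum at the reactant end of the path; O5-C8 is 1.42 Å long (bond order 0.88), O7-C8 is 2.40 Å long (0.05).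

At 99% of that stretch the path is not yet at its end: the energy there lies 3.6 kcal/mol above the minimum at the product end of the path. The calculation gives a reaction energy in electronic energy between the minima at the two ends of the path at B3LYP-D3(BJ)/def2-SVP in the gas phase that comes to 0.3 kcal/mol.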